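What happens in this step, and how high is its barrier: `c1c(c([c:9]c(OC[CH:8]=[CH2:3])c1)[C@@H](c1ccc(cc1)OC)c1c(c(=O)cc(C(C)C)cc1)O)O>>c1c(OC)ccc(c1)[C@H](c1[c:9]2c(OC[C@H:8]2[CH2:3])ccc1O)c1ccc(cc(c1O)=O)C(C)C`?

Let us begin with the neighbours of the reacting atoms as drawn. C9 is the radical carbon of a benzene ring. On one side it has the ring carbon that bears the allyloxy group. On the other side stands the ring carbon that bears a methine carbon, and that methine carries a methoxyphenyl group and a seven-membered ring. C8 is the inner alkene carbon of the allyl group, joined to the methylene next to the ether oxygen, and C3 is the terminal alkene carbon. So C8-C9 forms and C3-C8 becomes a single bond, which leaves the radical on C3 in the product.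

The drawing shows a five-membered ring closure by an aryl radical on an allyl group.

From the structures one would expect an aryl radical to be highly reactive and poorly stabilised, and the forecaster reasoned that the transition state should be early. The forecaster thought the main cost would be turning the allyl group until the vinyl unit reached the radical orbital. It expected the loss of rotational freedom in the tether to add to the free energy barrier. The forecaster expected the forming bond to remain long, and it reasoned that the tight ring should keep that bond somewhat shorter than in an intermolecular addition.

Now look at the transition state. The optimised structure shows C8-C9 measuring 2.38 Å at the transition state. The forecast of 2.30 Å for C8-C9 is 0.08 Å shorter than the calculated value. The product closes the ring with C8-C9 at 1.52 Å at the path's product end.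

Next comes the alkene bond. The reactant has C3-C8 at 1.32 Å in the path's first minimum, the transition state has C3-C8 measuring 1.34 Å at the saddle point, and the product has C3-C8 of length 1.48 Å in the path's last minimum.

How high is the climb? Gas-phase free energy (298 K, 1 atm, low modes after Grimme) is meant, measured from the minimum on the reactant side. OrbMol v2 (a neural network potential) provided the energies and coordinates. The computation gives a barrier of 2.0 kcal/mol. The blind forecast of 6.0 kcal/mol for the barrier lies 4.0 kcal/mol over the calculated value. A single starting conformer lies behind the barrier.

And where does the step finish? The computed balance is a reaction energy that comes to -34.7 kcal/mol between the path's two minima. The potential was fitted to ωB97M-V with def2-TZVPD.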